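In the reaction `O=[C:1]1[CH2:9][C:3](C2CC2)=[CH:2][CH2:5][O:7]1>>O=[C:1]=[O:7].C1CC1[C:3](=[CH2:9])[CH:2]=[CH2:5]`, a cyclopropyl group sits on C3, and C3 is one end of the carbon-carbon double bond of the ring, C3-C2. The step drawn here, read from left to right, is a retro-hetero-Diels-Alder loss of carbon dioxide from a 3,6-dihydro-2-pyranone to a diene. The reactant is a six-membered cyclic ester whose ring runs through C1, C9, C3, C2, C5 and O7 and closes back on C1. C1 is the carbonyl carbon: it carries the exocyclic oxygen and is bonded to the ring oxygen O7 and to the methylene carbon C9. C9 links C1 to C3, and the cyclopropyl group is the one substituent on C3 outside the ring. C2 carries one hydrogen and is bonded to C5, a second methylene carbon. C5 is bonded to O7. Apart from the carbonyl oxygen on C1, the cyclopropyl group is the only group on the ring beyond hydrogen.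

Two ring bonds break, C9-C1 and C5-O7. They divide the ring into a fragment of two ring atoms, C1 and O7, and a fragment of four, C9, C3, C2 and C5. In the first fragment, O7-C1 rises to a double bond, and C1 then bears two doubly bonded oxygens as carbon dioxide. In the second, C9-C3 and C2-C5 each rise to a double bond, while C3-C2 drops to a single bond. No bond forms between atoms that are apart in the reactant. The new diene has methylene ends at C9 and C5, and the bonds of the cyclopropyl group stand as drawn on both sides. Gas phase, electronic energies, barriers from the reactant at its lowest located minimum; the geometries come from B3LYP-D3(BJ)/def2-SVP. 35.0 kcal/mol at B3LYP-D3(BJ)/def2-SVP, 32.0 kcal/mol at B3LYP-D3(BJ)/def2-TZVP: this step's barrier moves by -3.0 kcal/mol between the two. Over 476 steps of the class, computed alike, that change has a median of -2.9 kcal/mol; its middle eight tenths run from -3.5 kcal/mol to -2.3 kcal/mol: this step lies inside that span. The barrier at B3LYP-D3(BJ)/def2-SVP with the class's median added came within 0.6 kcal/mol of the barrier at B3LYP-D3(BJ)/def2-TZVP in eight of ten or more of these steps: allow for as much on a next step of the class. Held against this step: the sum, 32.1 kcal/mol, lies 0.1 kcal/mol from the barrier at B3LYP-D3(BJ)/def2-TZVP, 32.0 kcal/mol: inside the allowance.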